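What happens to the atoms in this step, and what can I take from its computed barrier?

Start with what sits at the reacting atoms in `CSc1ccc([N:4]=[N+:1]=[N-:2])cc1.C/[CH:6]=[CH:7]\C=O>>CSc1ccc([N:4]2[N:1]=[N:2][C@@H:6](C)[C@H:7]2C=O)cc1`. On the left stands the aryl azide `CSc1ccc([N:4]=[N+:1]=[N-:2])cc1`: its chain of three nitrogens runs N4, N1, N2, and N4 carries a benzene ring with a methylthio group in the para position. N1 bears the formal positive charge and the end atom N2 the formal negative charge. The other reactant is the unsaturated aldehyde `C/[CH:6]=[CH:7]\C=O`, whose double bond joins C6 and C7. C6 carries a methyl group and one hydrogen; C7 carries the aldehyde group and one hydrogen. As drawn, the methyl group and the aldehyde group stand cis across C7-C6.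

The step drawn here, read from left to right, is a 1,3-dipolar cycloaddition of an azide to an alkene.

Two bonds form: N4-C7 joins the aryl-bearing nitrogen to the carbon with the aldehyde group, and N2-C6 joins the end nitrogen to the carbon with the methyl group. N4-N1 drops to a single bond, and C7-C6 drops to a single bond. The formal charges on N1 and N2 are gone in the product `CSc1ccc([N:4]2[N:1]=[N:2][C@@H:6](C)[C@H:7]2C=O)cc1`, where C6 and C7 are stereocentres, each with its configuration drawn. At the saddle point the reacting atoms form a ring of five atoms, and the arrangement is s-trans: the oxygen of the carbonyl group on C7 lies on the side of its bond to C7 away from the double bond C7-C6.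

Barriers are heights above the separated molecules; the structures are the gas-phase ones throughout, and a solvent model is laid on them in single-point calculations; the level is B3LYP-D3(BJ)/def2-SVP throughout, and the kind of energy is electronic. From the gas phase to a conductor-like polarizable continuum model of toluene this step's barrier goes from 12.7 kcal/mol to 13.1 kcal/mol, a shift of +0.4 kcal/mol with the change of medium. Among the steps counted for the class, 759 in all, this change of medium moves the barrier by +0.9 kcal/mol in the median; +0.4 kcal/mol to +1.6 kcal/mol covers eight of ten steps; this step, itself counted, lies at the lower edge of that span. With a further step of the class in view, add 0.9 kcal/mol to the value in the gas phase, and the result estimates that step's barrier in the conductor-like model of toluene, in most cases within 0.7 kcal/mol, the span's greatest distance from the median; that margin is on the change of medium alone; at 0.7 kcal/mol the margin is over half of the median's 0.9 kcal/mol: the rule says which way the barrier shifts rather than how far. For the step at hand, 12.7 kcal/mol plus 0.9 kcal/mol gives 13.6 kcal/mol, beside 13.1 kcal/mol computed in the conductor-like model of toluene; the two lie 0.5 kcal/mol apart, inside the margin; with nothing added the gap would be 0.4 kcal/mol: on this step the rule does worse than leaving the barrier as it is.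

How often such an estimate holds was counted on some computed cases of the class; for further cases it may hold less often.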